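Start with the drawn reaction, hydrogen member: `C[B:6](C)[O:3][CH:9]=[CH2:5].[CH2:4]=[O:1]>>C[B:6](C)[O:1][CH2:4][CH2:5][CH:9]=[O:3]`. The methoxymethyl member swaps formaldehyde for `COC[CH:4]=[O:1]` and keeps the other partner, `[CH2:5]=[CH:9][O:3][B:6](C)C`. On that shared partner, B6 carries two methyl groups and is bonded to O3, O3 is bonded to C9, and C9 is double-bonded to the methylene end C5. In the carbonyl partner, O1 is double-bonded to C4. The group on C4 is the one difference: hydrogen in one member, methoxymethyl in the other. So the change sits directly on a reacting atom, the carbon that receives C5.

Bonds to track: C5-C4 forms, B6-O1 forms and O3-B6 breaks. C9-O3 rises to a double bond, while C5-C9 and O1-C4 each drop to a single bond. In both members the reacting atoms form a ring of six atoms at the transition state, a chair.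

From the structures alone, one would expect formaldehyde to be the smallest and most electrophilic carbonyl partner available. The forecaster reasoned that C5 should approach an unencumbered C4 freely. The methoxymethyl group would put a carbon substituent on C4, and that substituent should get in the way of the forming bond. The forecaster thought that the ether oxygen would pull electron density and keep the aldehyde reasonably electrophilic. On balance it expected the hydrogen member to keep the lower barrier, and it guessed how wide the gap would be.

Unless something else is named, an energy here is an electronic energy at ωB97M-V/def2-TZVP on geometries from B3LYP-D3(BJ)/def2-SVP in the gas phase, and a barrier is counted from the separated molecules. The blind forecast that the hydrogen member would have the lower barrier holds: the barrier in electronic energy above the separated molecules at ωB97M-V/def2-TZVP//B3LYP-D3(BJ)/def2-SVP in the gas phase for the methoxymethyl member, 3.8 kcal/mol, is higher than that for the hydrogen member, 2.1 kcal/mol. For the size of the gap, the blind forecast of 2.0 kcal/mol for the gap by which the hydrogen member would lie below the other, both barriers taken in electronic energy above the separated molecules at ωB97M-V/def2-TZVP//B3LYP-D3(BJ)/def2-SVP in the gas phase, came out 0.3 kcal/mol too large, which counts as a hit. Computed side by side, the barrier in electronic energy above the separated molecules at ωB97M-V/def2-TZVP//B3LYP-D3(BJ)/def2-SVP in the gas phase of the methoxymethyl member lies 1.7 kcal/mol above that of the hydrogen member. For the level used on the geometries, the barrier in electronic energy above the separated molecules at B3LYP-D3(BJ)/def2-SVP in the gas phase for the hydrogen member, -1.9 kcal/mol, and that for the methoxymethyl member, -0.9 kcal/mol, are about the same.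

Now the transition states, where charges are IAO charges and bond orders are Wiberg bond orders in the IAO basis, at B3LYP-D3(BJ)/def2-SVP. The bond to ask about next is C5-C4, the one that ends on the substituted carbon. The share of its change in bond order that C5-C4 has made at the transition state of the methoxymethyl member, 33%, is larger than that at the transition state of the hydrogen member, 19%. At the carbonyl oxygen of the same partner stands B6-O1, and the share of its change in bond order that B6-O1 has made at the transition state of the hydrogen member, 47%, is smaller than that at the transition state of the methoxymethyl member, 54%. Within the first member, B6-O1 is further along than C5-C4 at the transition state of the hydrogen member, and at the transition state of the hydrogen member, B6-O1 is further along than O3-B6. The bond that breaks is O3-B6 in both members. B6-O1 is further along than O3-B6 at the transition state of the methoxymethyl member. The two members are about the same in the share of its change in bond order that O3-B6 has made, the charge on C5 and the charge on B6, all at the transition state. The transition state is early in both members.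

The step ends in `C[B:6](C)[O:1][CH2:4][CH2:5][CH:9]=[O:3]` and `COC[C@@H:4]([CH2:5][CH:9]=[O:3])[O:1][B:6](C)C`, with B6 now on O1. The reaction energy in electronic energy between the separate, relaxed molecules of the two sides at ωB97M-V/def2-TZVP//B3LYP-D3(BJ)/def2-SVP in the gas phase for the methoxymethyl member, -30.1 kcal/mol, is higher than that for the hydrogen member, -31.8 kcal/mol.

Back at the transition state, two atoms of the carbonyl partner remain to be read. The charge on C4 at the transition state of the hydrogen member, 0.12 e, is more negative than that at the transition state of the methoxymethyl member, 0.22 e. On the oxygen of that carbonyl, the charge on O1 at the transition state of the hydrogen member, -0.26 e, is more positive than that at the transition state of the methoxymethyl member, -0.31 e. Which way does the charge on O1 go with the barrier in this pair?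

In this pair the lower barrier in electronic energy above the separated molecules at ωB97M-V/def2-TZVP//B3LYP-D3(BJ)/def2-SVP in the gas phase goes with the less negative charge on O1 at the transition state.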